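Start with what you can read off the drawing, the groups on the reacting atoms, in `CC(C)(C(F)(F)F)[C:1]#[CH:3].C1CO[BH:8]O1>>CC(C)(C(F)(F)F)[C:1](=[CH2:3])[B:8]1OCCO1`. As drawn, from left to right, this step is a hydroboration of an alkyne by a free monomeric borane, boron and hydrogen adding to one side over four centres. What sits on the alkyne? You have a terminal alkyne, `[CH:3]#[C:1]C(C)(C)C(F)(F)F`: C3 carries one hydrogen, and C1 carries a quaternary carbon with two methyl groups and a trifluoromethyl group. And the borane? That is `[BH:8]1OCCO1`, a five-membered ring of boron, two oxygens and two carbons, in which B8 carries H8 and the two ring oxygens. Which bonds change? The B8-H8 bond breaks, C1-B8 forms as a new bond, and C3-H8 forms as a new bond. C1-C3 is drawn as a triple bond in the alkyne and as a double bond in the product. What do you have at the end? The product `[CH2:3]=[C:1]([B:8]1OCCO1)C(C)(C)C(F)(F)F` is an alkene: C1 now bears the boron ring, and C3 is a methylene end with two hydrogens. Both barriers are electronic energies in the gas phase, counted from the separated molecules, on geometries from B3LYP-D3(BJ)/def2-SVP. This step's barrier reads 29.6 kcal/mol at B3LYP-D3(BJ)/def2-SVP and 32.8 kcal/mol at ωB97M-V/def2-TZVP, a move by +3.2 kcal/mol. In its class the 126 steps computed alike have a median move of +2.0 kcal/mol; the middle eight tenths reach from +1.1 kcal/mol to +3.4 kcal/mol: this step lies inside that span. The barrier at ωB97M-V/def2-TZVP of a next step computed alike is estimated by its barrier at B3LYP-D3(BJ)/def2-SVP with the class's median added, give or take 1.4 kcal/mol: in eight of ten cases or more a counted step stayed within the allowance. With no median added, this step's two barriers, 29.6 kcal/mol and 32.8 kcal/mol, are 3.2 kcal/mol apart; with the median added the sum reads 31.6 kcal/mol and misses by 1.2 kcal/mol: within the allowance. This step belongs to the 126 steps counted.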